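`[CH3:4][OH:8].CCC[CH:3]=[O:1]>>[CH2:4]=[O:8].CCC[CH2:3][OH:1]`

`[CH3:4][OH:8].C1COC([CH:3]=[O:1])O1>>[CH2:4]=[O:8].C1COC([CH2:3][OH:1])O1`

The two reactions shown share their class: either one, taken from left to right as drawn, is an uncatalysed transfer of two hydrogens from an alcohol to a carbonyl group.

The single change between the two structures is the group on C3: a propyl group in the propyl member, and in the 1,3-dioxolan-2-yl member a five-membered ring with two oxygen atoms, attached through the carbon between those oxygens. On the left-hand side of each reaction stand methanol and an aldehyde, with C3 as its carbonyl carbon and O1 as its carbonyl oxygen. On the right-hand side stand formaldehyde and a primary alcohol that carries its hydroxyl group on C3. The right-hand side has the new bonds H4-C3 and H8-O1; H4-C4 and O8-H8 are gone. C3-O1 drops to a single bond, and C4-O8 rises to a double bond. On both sides of both reactions the changed group is bonded directly to C3, an atom whose bonds change. The ring oxygens stand one atom away from C3.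

The level B3LYP-D3(BJ)/def2-SVP and electronic energy are common to the four reaction energies; a reaction energy is, for both members, the difference between the separate, relaxed molecules of the two sides, left-hand side subtracted from right-hand side; the four numbers rest on the structures optimised in the gas phase; two reaction energies within 1.0 kcal/mol of each other are too close to call; otherwise the more negative one is named as the lower.

For the reaction energy in the gas phase the calculation returns 5.9 kcal/mol for the propyl member and -1.7 kcal/mol for the 1,3-dioxolan-2-yl member, so that the 1,3-dioxolan-2-yl member lies 7.6 kcal/mol lower.

The propyl member has a reaction energy of 6.5 kcal/mol in a conductor-like polarizable continuum model of acetonitrile, the 1,3-dioxolan-2-yl member one of -0.9 kcal/mol; the 1,3-dioxolan-2-yl member's reaction energy is the lower of the two, by 7.4 kcal/mol.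

The difference, the 1,3-dioxolan-2-yl member's reaction energy less the propyl member's, is itself a reaction energy: that of a formal exchange, the 1,3-dioxolan-2-yl member's reaction run forwards and the propyl member's run backwards.

From the gas phase to the conductor-like model of acetonitrile, +0.6 kcal/mol is the shift of the propyl member's reaction energy and +0.8 kcal/mol that of the 1,3-dioxolan-2-yl member's; with its sign, the difference is -7.6 kcal/mol before and -7.4 kcal/mol after the change, 0.2 kcal/mol apart.

For this class the count runs over 242 pairs, which draw on 215 reactions: the median shift of a reaction energy is 0.8 kcal/mol in size, the median change of a difference 0.5 kcal/mol; eight in ten differences change by 1.1 kcal/mol or less; of 153 pairs with a lower member in the gas phase, that member is still the lower in the conductor-like model of acetonitrile in 143, the other one in none, and the call is too close in 10; that count includes this pair.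

For a pair of the class that was not counted, carry the difference in the gas phase over unchanged; eight times out of ten the difference in the conductor-like model of acetonitrile lies within 1.1 kcal/mol of that; in 143 of the 153 ranked pairs the lower member stays the same; one reaction energy alone shifts by 0.8 kcal/mol in the median, more than the 0.5 kcal/mol of a difference but short of double; the counts compare one setting with the other and give no verdict on the continuum model.

This pair's own difference changes by 0.2 kcal/mol between the two settings, within the rule's 1.1 kcal/mol; in the gas phase as in the conductor-like model of acetonitrile, the lower reaction energy belongs to the 1,3-dioxolan-2-yl member.

How often such an estimate holds was counted on some computed cases of the class; for further cases it may hold less often.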